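`CC(=O)c1ccc([Se@@:2](=[O:6])[C@@H:3](C)[CH3:7])cc1`

Start with the selenium atom, Se2, and the groups on it, as you can read them off this reaction: `CC(=O)c1ccc([Se@@:2](=[O:6])[C@@H:3](C)[CH3:7])cc1>>CC(=O)c1ccc([Se:2][OH:6])cc1.C[CH:3]=[CH2:7]`. The step drawn here, read from left to right, is a selenoxide syn elimination. What do you see on the left? One molecule, a selenoxide. Se2 carries the doubly bonded oxygen O6, a benzene ring and C3. The ring has an acetyl group para to the selenium. C3 is the carbon of an isopropyl group that is bound to selenium: it bears one hydrogen and two methyl groups. One of those methyl groups is C7, with H7 among its hydrogens. And on the right? Two molecules. One is a selenenic acid, in which Se2 holds the acetyl-bearing ring and a hydroxyl group made up of O6 and the former H7. The other is propene, built from C3, C7 and the second methyl group. Which bond is new? H7-O6 forms, as H7 passes from C7 to O6. Which bonds are gone? H7-C7 breaks, and C3-Se2 breaks. C7-C3 rises to a double bond, the one in propene, and Se2-O6 drops to a single bond.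

Electronic energies in the gas phase are used throughout; each reaction energy is taken between the separate, relaxed molecules of the two sides; the two levels differ in how the energy is computed, not in the structures: the geometries are those of B3LYP-D3(BJ)/def2-SVP. For this step the calculation gives a reaction energy of -4.1 kcal/mol at B3LYP/def2-SVP and of 3.7 kcal/mol at B3LYP-D3(BJ)/def2-SVP: the reaction energy shifts by +7.8 kcal/mol; the two levels give the reaction energy opposite signs. For this class (99 counted steps), the shift has a median of +8.2 kcal/mol, eight of ten from +6.4 kcal/mol to +11.7 kcal/mol; this step, one of those counted, lies inside that span. For a further step of this class, add 8.2 kcal/mol to the value at B3LYP/def2-SVP, and the result estimates that step's reaction energy at B3LYP-D3(BJ)/def2-SVP, usually to within 3.5 kcal/mol, as far as that span reaches from the median; that margin is on the change of level alone. For this step the rule yields -4.1 kcal/mol plus 8.2 kcal/mol, that is 4.1 kcal/mol; the calculation at B3LYP-D3(BJ)/def2-SVP has 3.7 kcal/mol, a gap of 0.4 kcal/mol, inside the margin.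

How often such an estimate holds was counted on some computed cases of the class; for further cases it may hold less often.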